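Question: what does each other level of theory do to the barrier of the step `C[CH:8]=[N+:4]=[N-:1].COC(=O)[CH:3]=[C:9](C)C>>COC(=O)[C@@H:3]1[N:1]=[N:4][C@H:8](C)[C:9]1(C)C`, and how high is that barrier at each level?

Answer: two bonds have to be made, C8-C9 and N1-C3. Of the bonds drawn between the reacting atoms, C8-N4 drops to a single bond, and C9-C3 drops to a single bond. C8 is the carbon of `C[CH:8]=[N+:4]=[N-:1]` that carries a methyl group and a hydrogen, and N1 is the terminal nitrogen of that molecule, with N4 between them. In `COC(=O)[CH:3]=[C:9](C)C`, C9 is the alkene carbon with two methyl groups, and C3 is the alkene carbon that holds the ester group. The product `COC(=O)[C@@H:3]1[N:1]=[N:4][C@H:8](C)[C:9]1(C)C` contains a ring of five atoms, C3, N1, N4, C8 and C9, and the formal charges on N4 and N1 are gone. The step drawn here, read from left to right, is a 1,3-dipolar cycloaddition of a diazo compound to an alkene.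

The saddle point and the minima on both sides were optimised at B3LYP-D3(BJ)/def2-SVP, and every other level named below is a single point on those geometries. At the saddle point the reacting atoms form a ring of five atoms, and the arrangement is s-cis: the oxygen of the carbonyl group on C3 is on the same side of its bond to C3 as the double bond C9-C3.

Three questions remain open. What does each single point do to the barrier? How high is the barrier at each level? What is the reaction energy at each level?

As for the energies, what follows is electronic energy at B3LYP-D3(BJ)/def2-SVP in the gas phase wherever nothing else is named, with each barrier counted from the separated molecules. The shifts come one level at a time. For the first single point, in electronic energy in the gas phase, the change from B3LYP-D3(BJ)/def2-SVP to M06-2X/6-311+G(d,p)//B3LYP-D3(BJ)/def2-SVP raises the barrier, counted from the separated molecules, by 1.8 kcal/mol. The second single point is the next case, and in the calculation, in electronic energy in the gas phase, the change from B3LYP-D3(BJ)/def2-SVP to PBE0-D3(BJ)/def2-SVP//B3LYP-D3(BJ)/def2-SVP moves the barrier, counted from the separated molecules, by 0.3 kcal/mol, which counts as about the same. For the third, in electronic energy in the gas phase, the change from B3LYP-D3(BJ)/def2-SVP to ωB97X-D/def2-SVP//B3LYP-D3(BJ)/def2-SVP raises the barrier, counted from the separated molecules, by 3.1 kcal/mol.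

Now the barriers themselves, in the same order of levels, with the level of the optimisation at the head of the list. In the calculation, on the geometries optimised at B3LYP-D3(BJ)/def2-SVP, the saddle point's and those of the minima on both sides, the barrier in electronic energy above the separated molecules in the gas phase comes to 9.5 kcal/mol at B3LYP-D3(BJ)/def2-SVP, 11.3 kcal/mol at M06-2X/6-311+G(d,p), 9.2 kcal/mol at PBE0-D3(BJ)/def2-SVP and 12.6 kcal/mol at ωB97X-D/def2-SVP.

The last question concerns the whole step, from the two separate molecules to the ring. The optimisation level gives a reaction energy in electronic energy between the separate, relaxed molecules of the two sides at B3LYP-D3(BJ)/def2-SVP in the gas phase that comes to -27.8 kcal/mol. The first single point gives a reaction energy in electronic energy between the separate, relaxed molecules of the two sides at M06-2X/6-311+G(d,p)//B3LYP-D3(BJ)/def2-SVP in the gas phase that comes to -34.7 kcal/mol. The second brings a reaction energy in electronic energy between the separate, relaxed molecules of the two sides at PBE0-D3(BJ)/def2-SVP//B3LYP-D3(BJ)/def2-SVP in the gas phase that comes to -35.4 kcal/mol. The third closes the list with a reaction energy in electronic energy between the separate, relaxed molecules of the two sides at ωB97X-D/def2-SVP//B3LYP-D3(BJ)/def2-SVP in the gas phase that comes to -35.6 kcal/mol.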